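What does one exchanged group on the carbodiimide do to the barrier of its addition to acetic acid, and what differs at the transition state?

The single change is the group on one nitrogen, a trifluoromethyl group in `C[N:5]=[C:8]=NC(F)(F)F` and a cyanomethyl group in `C[N:5]=[C:8]=NCC#N`. The partner is `CC(=O)O` in both members, and the other nitrogen, N5, carries a methyl group in both. The trifluoromethyl member reacts as `C[N:5]=[C:8]=NC(F)(F)F.C[C:1](=[O:2])[OH:3]>>C[NH:5]/[C:8](=N/C(F)(F)F)[O:2][C:1](C)=[O:3]`, and the cyanomethyl member as `C[N:5]=[C:8]=NCC#N.C[C:1](=[O:2])[OH:3]>>C[NH:5]/[C:8](=N/CC#N)[O:2][C:1](C)=[O:3]`. In the drawing, O2, the carbonyl oxygen of the acid, joins the central carbon C8, and H3 passes from O3 to N5. Two bonds form, C8-O2 and N5-H3, and one breaks, O3-H3. In the same step N5-C8 drops to a single bond, C1-O3 rises to a double bond and O2-C1 drops to a single bond. The varied group stands on the second nitrogen, which neither forms nor breaks a bond as drawn. That nitrogen is bonded to C8, the carbon that takes up O2.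

Two questions are open. How high is the barrier in each member? And how far has each of the three bonds come at each transition state?

Now the barrier: energies are given in electronic energy at ωB97M-V/def2-TZVP//B3LYP-D3(BJ)/def2-SVP in the gas phase, unless something else is named, and a barrier is counted from the complex of the two partners. In the calculation, going from the cyanomethyl member to the trifluoromethyl member lowers the barrier in electronic energy above the complex of the two partners at ωB97M-V/def2-TZVP//B3LYP-D3(BJ)/def2-SVP in the gas phase by 3.5 kcal/mol, from 18.7 kcal/mol to 15.2 kcal/mol.

Now the transition states; the bond orders are of Wiberg's kind, in the IAO basis, at B3LYP-D3(BJ)/def2-SVP. How long is C8-O2, the new bond on the carbon next to the group's nitrogen, and how far has it come? In the optimised structures, C8-O2 at the transition state of the trifluoromethyl member, 1.85 Å, is shorter than that bond at the transition state of the cyanomethyl member, 2.01 Å, and the share of its change in bond order that C8-O2 has made at the transition state of the cyanomethyl member, 30%, is smaller than that at the transition state of the trifluoromethyl member, 41%.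

H3 stands between two heavy atoms, O3 and N5. Where has it got to? On the nitrogen side, N5-H3 at the transition state of the cyanomethyl member, 1.23 Å, is shorter than that bond at the transition state of the trifluoromethyl member, 1.43 Å, and the share of its change in bond order that N5-H3 has made at the transition state of the trifluoromethyl member, 32%, is smaller than that at the transition state of the cyanomethyl member, 51%. On the oxygen side, O3-H3 at the transition state of the cyanomethyl member, 1.26 Å, is longer than that bond at the transition state of the trifluoromethyl member, 1.10 Å, and the share of its change in bond order that O3-H3 has made at the transition state of the trifluoromethyl member, 31%, is smaller than that at the transition state of the cyanomethyl member, 51%.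

How do the three bonds stand against one another within each member? Taking the cyanomethyl member on its own, at the transition state of the cyanomethyl member, C8-O2 is less advanced than N5-H3, and O3-H3 is further along than C8-O2 at the transition state of the cyanomethyl member. At the transition state of the cyanomethyl member, O3-H3 and N5-H3 are about equally far along. Turning to the trifluoromethyl member, at the transition state of the trifluoromethyl member, N5-H3 and O3-H3 are about equally far along.

Where on the path does each saddle point lie? The transition state of the cyanomethyl member is central, and the transition state of the trifluoromethyl member is early.

Where does each path end, with the product in place? As computed, the reaction energy in electronic energy between the minima at the two ends of the path at ωB97M-V/def2-TZVP//B3LYP-D3(BJ)/def2-SVP in the gas phase for the trifluoromethyl member, -17.2 kcal/mol, is lower than that for the cyanomethyl member, -12.3 kcal/mol.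

Does the N5-H3 distance at the transition state go along with the barrier in this pair?

In this pair the lower barrier in electronic energy above the complex of the two partners at ωB97M-V/def2-TZVP//B3LYP-D3(BJ)/def2-SVP in the gas phase goes with the longer N5-H3 distance at the transition state.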